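`O=C/[CH:8]=[CH:1]/[CH2:4][SiH3:7]`

Si7-C8 forms and Si7-C4 breaks in the reaction `O=C/[CH:8]=[CH:1]/[CH2:4][SiH3:7]>>O=C[C@@H:8]([CH:1]=[CH2:4])[SiH3:7]`. As drawn, from left to right, this step is a 1,3-silyl shift of an allylsilane.

The reactant is an open chain of four carbons. Read from the oxygen, it runs through a formyl group to C8, on to C1 by a double bond, and on to C4 by a single bond. C4 carries the silyl group, which is Si7 with its three hydrogens. C4 is a methylene carbon, bonded to C1, to Si7 and to two hydrogens. C1 and C8 each bear one hydrogen, and the double bond between them is drawn trans, with the formyl carbon and C4 on opposite sides. The formyl group stands directly on C8.

In the product, C4-C1 rises to a double bond and C1-C8 drops to a single bond. C4 is now a terminal methylene carbon, bonded to C1 and to two hydrogens, and C1 and C4 make up a vinyl group. C8 is now a saturated carbon with four different substituents: a hydrogen, the formyl group, the silyl group and that vinyl group. It is a stereocentre, drawn in one configuration, whereas the reactant has none.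

Taken atom by atom, the reacting centres differ in what they bear. C8, the carbon that receives silicon, bears the formyl group and one hydrogen. C4, the carbon that gives silicon up, bears two hydrogens and no other substituent. C1, between them, bears one hydrogen. Silicon keeps its three hydrogens, no hydrogen changes place, and the formyl group is drawn alike on both sides. In the transition state of this step, the formyl group is turned s-cis to the reacting C1-C8 double bond.

How far a bond has come means the share that it has made of its change in Wiberg bond order between the path's two ends; energies are electronic, at B3LYP-D3(BJ)/def2-SVP, in the gas phase, counted from the minimum at the reactant end of the path. The step has a barrier of 42.3 kcal/mol and a reaction energy of +4.6 kcal/mol. At the saddle point Si7-C8 measures 2.37 Å (bond order 0.22) and Si7-C4 measures 2.46 Å (bond order 0.20). 52%: so far, on the mean, the two forming and breaking bonds have come at the saddle point; over 45 steps of the class, computed alike, the median is 52%, and the middle eight tenths run from 50% to 54%: this step lies inside that span. Up to a reaction energy of +4.2 kcal/mol, their median, these steps make up the less uphill half, with saddle points at a median of 51%; the other half at 53%: in this class the bonds have come less far at the saddle points of the less uphill steps; this step is of the more uphill half. Three classes, computed alike and ordered by their median reaction energies, each with that median and, behind it, the median of how far the bonds have come at its saddle points: a 1,3-dipolar cycloaddition of a nitrile ylide to an alkyne, 47 steps: -91.4 kcal/mol, 16%; a 6 pi electrocyclic ring closure, 174 steps: -22.7 kcal/mol, 40%; this step's class, 45 steps: +4.2 kcal/mol, 52%. Over the steps of this step's class the bond in Si7-C8's place is the further along at the saddle point in 0 of every 100, the one in Si7-C4's place in 100; in 0 the two are level or no call can be made; in this step Si7-C4 is the further along. Eight of ten or more of the steps of this step's class keep within 2 points of its median; allow for as much on a next step of the class; less far the less uphill that next step is.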